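The bonds that have to be made and broken are named by the labelled atoms of `C/[N+:2]([CH2-:9])=[CH:5]\[C:6](C)=O.CO[C:7]#[C:8]C>>CO[C:7]1=[C:8](C)[CH2:9][N:2](C)[C@H:5]1[C:6](C)=O`. The step drawn here, read from left to right, is a 1,3-dipolar cycloaddition of an azomethine ylide to an alkyne. Two bonds form, C5-C7 and C9-C8, and none breaks as drawn. The ylide `[CH2-:9]/[N+:2](C)=[CH:5]/[C:6](C)=O` is a chain of three atoms, C9, N2 and C5. C9 is a methylene carbon with the formal negative charge, N2 bears the formal positive charge and a methyl group, and C5 is the carbon of the carbon-nitrogen double bond. C5 carries one hydrogen and an acetyl group, whose carbonyl carbon is C6. The alkyne `C[C:8]#[C:7]OC` has its triple bond between C7 and C8, with a methoxy group on C7 and a methyl group on C8. In the product `CO[C:7]1=[C:8](C)[CH2:9][N:2](C)[C@H:5]1[C:6](C)=O`, C7-C8 is drawn as a double bond, the carbon-nitrogen bond to C5 is drawn single, and N2 and C9 have no formal charge. The new bonds close a five-membered ring of N2, C5, C7, C8 and C9, in which C5 is a stereocentre with one configuration drawn. No structure was relaxed in a solvent model: each such model acts on the gas-phase geometries as they are; each barrier stands above the separated molecules; all barriers rest on electronic energies from B3LYP-D3(BJ)/def2-SVP. For this step a barrier of 2.6 kcal/mol in the gas phase stands beside one of 5.7 kcal/mol in a conductor-like polarizable continuum model of acetonitrile, a shift of +3.1 kcal/mol with the change of medium. In the class as counted, 208 steps, a median shift of +2.6 kcal/mol is found, and a span of +1.9 kcal/mol to +3.3 kcal/mol for eight of ten; this step does not belong to those counted and lies within that span. With a further step of the class in view, the class's rule gives that step's barrier in the conductor-like model of acetonitrile as the one in the gas phase plus 2.6 kcal/mol, the margin being 0.7 kcal/mol (so far does the span reach from its median); the margin is on the shift alone, not on how true the continuum model is. Carried out on this step, the rule gives 2.6 kcal/mol plus 2.6 kcal/mol, that is 5.2 kcal/mol, beside 5.7 kcal/mol computed in the conductor-like model of acetonitrile, so that 0.5 kcal/mol lies between the two, inside the margin; the barrier in the gas phase, left as it is, lies 3.1 kcal/mol from the value computed in the conductor-like model of acetonitrile.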